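`C=[C:7]([CH:9]=[O:6])[NH:1]C`

The bonds to be made and broken lie among the labelled atoms N1, C7, C9 and O6 of the reaction `C=[C:7]([CH:9]=[O:6])[NH:1]C>>C=[C:7]1[O:6][CH:9]1[NH:1]C`. In this step, as in every member of its class, a carbon-nitrogen bond forms, a carbon-oxygen bond forms, a carbon-nitrogen bond breaks and a carbon-oxygen double bond becomes a single bond; the members are steps that start from one molecule, all from two public data sets and recomputed here. Membership goes by the changing bonds and by which of them share an atom, not by what else the molecule bears; the largest member has 9 non-hydrogen atoms. The reactant `C=[C:7]([CH:9]=[O:6])[NH:1]C` is an open chain of three carbons bearing an aldehyde group and a methylamino group. C9 is the aldehyde carbon: it bears one hydrogen, is doubly bonded to O6 and is joined to C7. C7 carries a methylene end through a carbon-carbon double bond and is singly bonded to N1. N1 bears one hydrogen and a methyl group. N1-C7 breaks and N1-C9 forms, taking the methylamino group from C7 to the neighbouring carbon C9. C7-O6 forms and C9-O6 drops to a single bond. The product `C=[C:7]1[O:6][CH:9]1[NH:1]C` is an isomer of the reactant with a new three-membered ring of C7, C9 and O6, an oxirane: C7 now bears O6, C9 and the exocyclic methylene, and C9 bears O6, C7, the methylamino group and one hydrogen. At the saddle point the reacting atoms form a ring of four atoms. Geometries from B3LYP-D3(BJ)/def2-SVP; on them electronic energies in the gas phase, barriers from the minimum at the reactant end of the path. The barrier of this step: 91.6 kcal/mol at B3LYP/def2-SVP; 92.4 kcal/mol at B3LYP-D3(BJ)/def2-SVP; the move, +0.8 kcal/mol. Among the 109 steps of its class computed alike the median move is -0.3 kcal/mol; between -0.9 kcal/mol and +0.7 kcal/mol lie eight of ten: this step lies over the upper end of that span. A small median move, -0.3 kcal/mol: the allowance is what to mind; what carries over to a next step computed alike is the barrier at B3LYP/def2-SVP plus the class's median, with an allowance of 1.0 kcal/mol, as an estimate of the barrier at B3LYP-D3(BJ)/def2-SVP: of the steps counted, eight of ten or more bear that out. Left as it stands, this step's 91.6 kcal/mol at B3LYP/def2-SVP lies 0.8 kcal/mol from its barrier at B3LYP-D3(BJ)/def2-SVP; the sum with the median, 91.3 kcal/mol, is 1.1 kcal/mol off, outside the allowance; on this step the median added makes the miss larger, not smaller. This step is itself among the 109 steps counted.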